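As drawn, `CCC[C@H:9](C(C)C)[C:3](=O)[CH:2]=[N+:7]=[N-:5]>>CCC[C@H:9](C(C)C)[CH:2]=[C:3]=O.[N:7]#[N:5]` shows a carbonyl carbon, C3, flanked by two groups. On one side stands C2, which carries one hydrogen and the diazo group, with N7 bound to C2 and N5 as the terminal nitrogen. On the other side stands C9, a carbon bearing a hydrogen, a propyl chain and an isopropyl group.

The step drawn here, read from left to right, is a Wolff rearrangement.

Comparing the two sides, C9-C3 breaks, C9-C2 forms and C2-N7 breaks, while C3-C2 rises to a double bond. N7 and N5 leave as dinitrogen, and C3 ends as the central carbon of a ketene.

The forecaster reasoned that the branched carbon C9 should be a willing migrating group. It reasoned that the substituents on C9 would stabilise the positive character developing there. The forecaster expected dinitrogen to be an excellent leaving fragment. The forecaster thought that the carbonyl and the diazo group would need an arrangement that would cost conformational energy. It expected a barrier beneath that of a simple alkyl diazo compound losing dinitrogen on its own. The forecaster argued that the step should release energy because dinitrogen would gain a very strong triple bond. It also reasoned that the ketene should be a stable closed-shell cumulene and that the diazo unit would be high in energy.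

For the energies, unless something else is named, an energy here is an electronic energy at ωB97M-V/def2-TZVP on geometries from B3LYP-D3(BJ)/def2-SVP in the gas phase, and a barrier is counted from the reactant at its lowest located minimum. The saddle point has a barrier in electronic energy above the reactant at its lowest located minimum at ωB97M-V/def2-TZVP//B3LYP-D3(BJ)/def2-SVP in the gas phase that comes to 31.6 kcal/mol. On the height of the climb, the blind forecast of 29.0 kcal/mol for the barrier in electronic energy above the reactant at its lowest located minimum at ωB97M-V/def2-TZVP//B3LYP-D3(BJ)/def2-SVP in the gas phase was 2.6 kcal/mol too low.

Zero-point energy is the vibrational energy that a molecule keeps even in its lowest vibrational state. With that term comes a barrier in electronic energy with zero-point energy above the reactant at its lowest located minimum at ωB97M-V/def2-TZVP//B3LYP-D3(BJ)/def2-SVP in the gas phase that comes to 28.1 kcal/mol. Enthalpy brings a barrier in enthalpy above the reactant at its lowest located minimum at ωB97M-V/def2-TZVP//B3LYP-D3(BJ)/def2-SVP in the gas phase that comes to 28.7 kcal/mol. The harmonic treatment of free energy yields a barrier in free energy (harmonic, 1 atm) above the reactant at its lowest located minimum at ωB97M-V/def2-TZVP//B3LYP-D3(BJ)/def2-SVP in the gas phase that comes to 27.2 kcal/mol. The low modes after Grimme appear in a barrier in free energy (low modes after Grimme, 1 atm) above the reactant at its lowest located minimum at ωB97M-V/def2-TZVP//B3LYP-D3(BJ)/def2-SVP in the gas phase that comes to 27.4 kcal/mol. The standard state then enters with a barrier in free energy (harmonic, 1 M) above the reactant at its lowest located minimum at ωB97M-V/def2-TZVP//B3LYP-D3(BJ)/def2-SVP in the gas phase that comes to 27.2 kcal/mol and a barrier in free energy (low modes after Grimme, 1 M) above the reactant at its lowest located minimum at ωB97M-V/def2-TZVP//B3LYP-D3(BJ)/def2-SVP in the gas phase that comes to 27.4 kcal/mol.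

The count can also start from the minimum at the reactant end of the path, and this zero yields a barrier in electronic energy above the minimum at the reactant end of the path at ωB97M-V/def2-TZVP//B3LYP-D3(BJ)/def2-SVP in the gas phase that comes to 33.5 kcal/mol.

The step has a reaction energy of -32.3 kcal/mol in electronic energy between the minima at the two ends of the path at ωB97M-V/def2-TZVP//B3LYP-D3(BJ)/def2-SVP in the gas phase. The path also shows a reaction energy of -22.3 kcal/mol in electronic energy between the minima at the two ends of the path at B3LYP-D3(BJ)/def2-SVP in the gas phase. The products show a reaction energy of -34.5 kcal/mol in electronic energy between the separate, relaxed molecules of the two sides at ωB97M-V/def2-TZVP//B3LYP-D3(BJ)/def2-SVP in the gas phase. The blind forecast of -30.0 kcal/mol for the reaction energy in electronic energy between the separate, relaxed molecules of the two sides at ωB97M-V/def2-TZVP//B3LYP-D3(BJ)/def2-SVP in the gas phase was 4.5 kcal/mol too high.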